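The two bonds to track in `C[C:1](=O)[O:3]/[C:5](C)=[CH:4]\[C:2](C)=[N:8]\c1ccco1>>C[C:1](=O)[N:8](c1ccco1)/[C:2](C)=[CH:4]\[C:5](C)=[O:3]` are N8-C1, which has to form, and O3-C1, which has to break. The step drawn here, read from left to right, is a 1,5-shift of an acyl group from oxygen to nitrogen.

On the left stands an open-chain molecule that is both an enol ester and an imine. C1 is the carbonyl carbon of an acetyl group: it carries a methyl group and a doubly bonded oxygen, and its third partner is O3. O3 is joined by a single bond to C5, which bears a methyl group and is double-bonded to C4. C4 carries one hydrogen and is joined by a single bond to C2. C2 bears a methyl group and is double-bonded to N8. N8 carries a furan ring, attached through the ring carbon next to the ring oxygen. O3 and C2 stand cis across the C4-C5 double bond.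

On the right stands an open-chain molecule that is both an enamide and a ketone. N8 has three single bonds, to C1, to C2 and to the furan ring, and the nitrogen is now an amide nitrogen. Along the chain, C5-O3 rises to a double bond, C4-C5 drops to a single bond, C2-C4 rises to a double bond and N8-C2 drops to a single bond. O3 is now the carbonyl oxygen of a ketone, with C5 bearing its methyl group and joined to C4. N8 and C5 stand cis across the C2-C4 double bond.

Each reaction energy is taken between the reactant and the product, each at its lowest located minimum; the geometries come from B3LYP-D3(BJ)/def2-SVP and stay the same at both levels; the comparison is of electronic energies in the gas phase. The reaction energy of this step is -2.5 kcal/mol at B3LYP/def2-SVP, -4.7 kcal/mol at B3LYP-D3(BJ)/def2-SVP; that is a shift of -2.2 kcal/mol. For this class (156 counted steps), the median shift is -2.9 kcal/mol and eight of ten fall between -5.6 kcal/mol and -1.0 kcal/mol; among those counted, this step lies inside that span. With a further step of this class in hand, the estimate of the reaction energy at B3LYP-D3(BJ)/def2-SVP is the value at B3LYP/def2-SVP less 2.9 kcal/mol, give or take 2.7 kcal/mol (how far the span above reaches from its median); what the margin covers is the shift's spread among the counted steps, not the error of either level. On this step: -2.5 kcal/mol less 2.9 kcal/mol gives -5.4 kcal/mol; the calculation at B3LYP-D3(BJ)/def2-SVP has -4.7 kcal/mol, 0.7 kcal/mol away, inside the margin.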